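`CC/[N:3]=[C:4](\C)[O:7][C:6](=O)C(F)F`

Which of the bonds N3-C6 and O7-C6 has to be made, and which has to be broken, in `CC/[N:3]=[C:4](\C)[O:7][C:6](=O)C(F)F>>CC[N:3]([C:4](C)=[O:7])[C:6](=O)C(F)F`? The step drawn here, read from left to right, is a Mumm rearrangement. N3-C6 forms and O7-C6 breaks, and the carbonyl carbon C6 passes from O7 to N3.

What is the molecule on the left? N3 carries an ethyl group and a double bond to C4. C4 carries a methyl group and a single bond to O7, and O7 links C4 to C6. C6 carries its own carbonyl oxygen and a difluoromethyl group. As drawn, the ethyl group and the methyl group stand cis across the double bond between N3 and C4.

What is the molecule on the right? It is an imide: its nitrogen, N3, bears the ethyl group, an acetyl group built on C4 and a difluoroacetyl group built on C6.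

What happens between C4 and its two neighbours? C4-O7 rises to a double bond, and C4-N3 drops to a single bond.

A solvent model enters by single points alone, on the geometries optimised in the gas phase; one level serves throughout, B3LYP-D3(BJ)/def2-SVP, and the energies are electronic; every barrier is taken from the reactant at its lowest located minimum. This step's barrier stands at 9.1 kcal/mol in a conductor-like polarizable continuum model of acetonitrile and at 9.0 kcal/mol in the SMD (solvation model based on density) continuum model of acetonitrile: the change of model shifts the barrier by -0.1 kcal/mol. Taking the 155 counted steps of the class together, the barrier shifts by a median of -0.5 kcal/mol, in eight of ten steps by -0.8 kcal/mol to -0.3 kcal/mol; this step belongs to those counted and lies above that span. Where a further step of this class comes in, its barrier in the conductor-like model of acetonitrile less 0.5 kcal/mol stands for the one in the SMD model of acetonitrile; the margin on that is 0.3 kcal/mol (so far does the span reach from its median); the margin takes up the spread of the shift: how near a continuum model comes to a real solvent is another matter; more than half of the median shift is margin here (0.3 kcal/mol of 0.5 kcal/mol): the direction carries to a further step, the size much less so. On the present step 9.1 kcal/mol less 0.5 kcal/mol comes out at 8.6 kcal/mol, while the SMD model of acetonitrile gives 9.0 kcal/mol, and that leaves 0.4 kcal/mol, outside the margin; had nothing been taken off, only 0.1 kcal/mol would lie between the two: this step is served better without the rule.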